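In `Clc1ccccc1[C:5]#[N+:9][S-:4].CC(C)(C)[C:8]#[CH:3]>>CC(C)(C)[c:8]1[s:4][n:9][c:5](-c2ccccc2Cl)[cH:3]1` the bonds to be made are C5-C3 and S4-C8, and the list of bonds to be broken is empty.

As drawn, from left to right, this step is a 1,3-dipolar cycloaddition of a nitrile sulfide to an alkyne.

The nitrile sulfide `[S-:4][N+:9]#[C:5]c1ccccc1Cl` is a chain of three atoms, C5, N9 and S4. C5 and N9 are joined by a triple bond, and N9 carries a single bond to S4. As drawn, N9 has a formal plus charge and S4 a formal minus charge. C5 also bears a benzene ring, with a chlorine on the ring carbon next to the one attached to C5. The other molecule, `[CH:3]#[C:8]C(C)(C)C`, is a terminal alkyne. Its C3 bears one hydrogen, and its C8 bears a tert-butyl group, a carbon carrying three methyl groups.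

The two ends of the chain meet the two alkyne carbons, and the drawing fixes the pairing. C5, the end with the aryl ring, bonds to C3, the end with the hydrogen. S4 bonds to C8, the end with the tert-butyl group. C5-N9 and C3-C8 are triple bonds on the left of the arrow, and each comes down in order while its two atoms stay bonded. The sulfur-nitrogen bond of the chain stays in place, and no atom leaves either molecule.

What is new in `CC(C)(C)[c:8]1[cH:3][c:5](-c2ccccc2Cl)[n:9][s:4]1` is a five-membered ring of S4, N9, C5, C3 and C8, uncharged as drawn, with the chlorophenyl ring on C5, the hydrogen on C3 and the tert-butyl group on C8.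

The geometries come from B3LYP-D3(BJ)/def2-SVP; the barriers, electronic energies in the gas phase, count from the separated molecules.

At B3LYP/def2-SVP this step's barrier is 15.7 kcal/mol, at B3LYP-D3(BJ)/def2-SVP 6.9 kcal/mol: a move by -8.8 kcal/mol.

Among the 298 steps of its class computed alike the median move is -8.1 kcal/mol; between -10.0 kcal/mol and -6.1 kcal/mol lie eight of ten: this step lies inside that span.

A next step of this class computed alike: its barrier at B3LYP/def2-SVP plus the class's median, give or take 2.0 kcal/mol, is what to expect at B3LYP-D3(BJ)/def2-SVP: it held in eight of ten or more of these steps.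

For this step too the sum came within the allowance: 7.6 kcal/mol, 0.7 kcal/mol from its barrier at B3LYP-D3(BJ)/def2-SVP.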